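A: The forecaster had the structures, the bonds that change, the level, the medium and the question. It had no number from the calculation. The drawing in front of it was `C[C@@H:1]([O:3][CH:8]=[CH2:9])[C:6]#[C:2]Cc1ccccc1>>C[CH:1]=[C:6]=[C:2](Cc1ccccc1)[CH2:9][CH:8]=[O:3]`.

B: What can be read off that drawing?

A: O3 is bonded to C1 and to the vinyl carbon C8. C1 carries the methyl group and the alkyne C6-C2, and the benzyl group stands on C2. C9-C2 forms and O3-C1 breaks. C8-O3 rises to a double bond and C9-C8 drops to a single bond. C1-C6 gains double-bond character, and C6-C2 drops from a triple to a double bond. On the right of the arrow stands an allene of C1, C6 and C2, with an aldehyde on the new side chain.

A: The step drawn here, read from left to right, is a propargyl Claisen-type [3,3]-sigmatropic rearrangement to an allene. In the computed transition state, the group on the carbon losing its bond to oxygen is pseudo-equatorial: seen along the breaking bond, it lies farther than that carbon's hydrogen from the carbon beyond the oxygen; the pseudo-axial arrangement was not computed, so this barrier is that of the pseudo-equatorial arrangement alone and is not shown to be the reaction's lowest.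

B: Take the height of the barrier. What reasoning came from the structures alone?

A: The forecaster reasoned that the shift would be a concerted cyclic reorganization of six electrons. It expected nothing ionic or radical. It expected a height that belongs to a thermal pericyclic process.

B: And the substituents?

A: The forecaster reasoned that the methyl on C1 would loosen the carbon-oxygen bond a little. It thought that this would lower the barrier slightly. It expected the alkyne terminus to accept the new bond less readily than an alkene would. The forecaster judged that these effects would roughly cancel.

B: What about the geometry?

A: The forecaster thought that this shift would be somewhat dissociative in character. It expected O3-C1 to be clearly stretched and C9-C2 to be partly formed. The forecaster reasoned that breaking and making would both stand partway along. It expected a central transition state.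

B: Now the calculation. How high does the path go?

A: What follows is electronic energy at ωB97M-V/def2-TZVP on geometries from B3LYP-D3(BJ)/def2-SVP in the gas phase wherever nothing else is named, with each barrier counted from the reactant at its lowest located minimum. The path runs in one stage. For this step the calculation gives a barrier of 31.9 kcal/mol in electronic energy above the reactant at its lowest located minimum at ωB97M-V/def2-TZVP//B3LYP-D3(BJ)/def2-SVP in the gas phase. The blind forecast of 30.0 kcal/mol for the barrier in electronic energy above the reactant at its lowest located minimum at ωB97M-V/def2-TZVP//B3LYP-D3(BJ)/def2-SVP in the gas phase came out 1.9 kcal/mol too low, which counts as a hit.

B: And the energy of the whole step?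

A: The step comes with a reaction energy in electronic energy between the separate, relaxed molecules of the two sides at ωB97M-V/def2-TZVP//B3LYP-D3(BJ)/def2-SVP in the gas phase that comes to -18.6 kcal/mol.

B: Then the saddle point itself. What do the reacting atoms form?

A: They form a ring of six atoms. For the bond that forms, the computed path has C9-C2 at 1.52 Å at the product end of the path and C9-C2 at 2.27 Å at the transition state. The forecast of 2.20 Å for C9-C2 came out 0.07 Å too short, which counts as a hit.

B: And the bond that breaks?

A: The optimised path has O3-C1 at 1.43 Å at the reactant end of the path and O3-C1 at 1.85 Å at the transition state. The forecast of 1.95 Å for O3-C1 came out 0.10 Å too long, which counts as a hit.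

B: What do the electrons do meanwhile?

A: The charges are IAO charges and the bond orders are of Wiberg's kind, in the IAO basis, at B3LYP-D3(BJ)/def2-SVP. On the oxygen the calculation has O3 with a charge of -0.33 e at the reactant end of the path and O3 with a charge of -0.42 e at the transition state. The carbon across the breaking bond shows C1 with a charge of 0.10 e at the reactant end of the path and C1 with a charge of 0.04 e at the transition state.

B: And the look of the transition state?

A: Around the ring stand C8-O3 with a bond order of 1.35 and C1-C6 with a bond order of 1.34. Beside them come C9-C8 with a bond order of 1.54 and C6-C2 with a bond order of 2.40. The two bonds drawn as forming and breaking have C9-C2 with a bond order of 0.29 and O3-C1 with a bond order of 0.47. C9-C2 has covered 29% of the way to its product bond order, and O3-C1 has covered 48% of the way to its product bond order. On average the two forming and breaking bonds stand at 39% of their change in bond order. The blind forecast that the transition state would be central does not hold: the transition state is early.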